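Start at the reactant end of the path, before any bond has started to change, with the reaction as drawn: `O=C(C1CC1)[C@@H]1C[C@@H:7]2[CH:1]=[N:8][C@H:9]1[N:5]=[N:6]2>>O=C(C1CC1)[C@@H]1C[CH:7]=[CH:1][N:8]=[CH:9]1.[N:6]#[N:5]`. The step drawn here, read from left to right, is a retro-Diels-Alder loss of dinitrogen from the bicyclic adduct of an azine and an alkene.

I read the reactant `O=C(C1CC1)[C@@H]1C[C@@H:7]2[CH:1]=[N:8][C@H:9]1[N:5]=[N:6]2` as I read a cage on a page: find the bridgeheads, then walk the bridges. The bridgeheads here are C7 and C9, and each carries one hydrogen. Three bridges link them. One is the nitrogen pair N5 and N6, joined by a double bond, with N6 on C7 and N5 on C9. Another is C1 and N8, also joined by a double bond, with C1 on C7 and N8 on C9. C1 carries one hydrogen, and N8 carries nothing beyond its two ring neighbours. The remaining bridge is all carbon: a methylene group on C7, then a ring carbon with one hydrogen, attached to C9. That ring carbon also carries the one side chain of the molecule, a ketone whose other arm is a cyclopropyl group. The ketone therefore sits one atom away from C9, while C7 has the plain methylene group as its neighbour in that bridge. None of the atoms C7, C1, N8, C9, N5 and N6 carries any substituent other than hydrogen.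

Now the bonds. C7-N6 breaks and N5-C9 breaks, and those are the two bonds drawn as lost. The pair N5 and N6 leaves as dinitrogen, `[N:6]#[N:5]`, with N6-N5 drawn double in the reactant and triple in the product. The other product is `O=C(C1CC1)[C@H]1[CH:9]=[N:8][CH:1]=[CH:7]C1`. In it, C7-C1 rises to a double bond, N8-C1 drops to a single bond, and C9-N8 rises to a double bond. Read along the chain C7, C1, N8, C9, the drawing goes from single, double, single to double, single, double. The organic product is a six-membered ring with one nitrogen, one carbon-carbon double bond and one carbon-nitrogen double bond. The methylene group and the ketone-bearing carbon still link C7 to C9 in that ring, just as they do in the reactant. C7 and C9 are stereocentres as drawn in the reactant and are not in the product, whereas the ketone-bearing carbon is a stereocentre on both sides.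

Counted from the minimum at the reactant end of the path, the energies are electronic, at B3LYP-D3(BJ)/def2-SVP in the gas phase; how far a bond has come is measured by the share made of its change in Wiberg bond order from end to end of the path. 7.9 kcal/mol up to the saddle point, -31.5 kcal/mol from end to end of the path. At the saddle point C7-N6 measures 1.86 Å (bond order 0.56) and N5-C9 measures 1.80 Å (bond order 0.58). 39%: so far, on the mean, the two breaking bonds have come at the saddle point; over 376 steps of the class, computed alike, the median is 39%, and the middle eight tenths run from 36% to 42%: this step lies inside that span. Halved at the median of their reaction energies, -35.3 kcal/mol, these steps show a median of 38% at the saddle points of the more downhill half and of 39% in the other half: within a point of each other: in this class the two halves do not part; this step is of the less downhill half. Three classes, computed alike and ordered by their median reaction energies, each with that median and, behind it, the median of how far the bonds have come at its saddle points: this step's own class, 376 steps: -35.3 kcal/mol, 39%; 109 steps of the kind a transfer of two hydrogens from formic acid to an imine, drawn as one step: -19.2 kcal/mol, 49%; 60 steps of the kind a loss of carbon dioxide from a 4-alkylidene beta-lactone to an allene: -3.3 kcal/mol, 61%. On a next step of this step's class allow for 3 points to either side of the class's median: eight of ten or more of its steps lie within that.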